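`CC(C(C)C)=[C:4]=[O:1].CO[C:5](C)=[C:8]=O`

On the left of the reaction, one ketene carries a methyl and an isopropyl group on its terminal carbon, and the other carries a methyl and a methoxy group on the terminal carbon labelled C5: `CC(C(C)C)=[C:4]=[O:1].CO[C:5](C)=[C:8]=O>>CO[C@:5]1(C)/[C:4](=C(\C)C(C)C)[O:1][C:8]1=O`. The step drawn here, read from left to right, is a [2+2] cycloaddition of two ketenes to a 4-alkylidene beta-lactone (the diketene type). In `CC(C(C)C)=[C:4]=[O:1]` the reacting atoms are the central ketene carbon C4 and its oxygen O1; the terminal carbon, with its methyl and isopropyl groups, is joined to C4 by a double bond and carries no label. In `CO[C:5](C)=[C:8]=O` the reacting atoms are C5 and the central ketene carbon C8; C5 is joined to C8 by a double bond and bears the methoxy oxygen and a methyl group, and C8 also holds a terminal oxygen with no label. None of the four reacting atoms bears a hydrogen. Two bonds form. C5-C4 forms, joining the substituted terminal carbon of the methoxy ketene to the central carbon of its partner. C8-O1 forms, joining the central carbon of the methoxy ketene to the oxygen of its partner. C5-C8 drops to a single bond, and C4-O1 drops to a single bond. The double bond from C4 to the unlabelled carbon stands on both sides of the reaction, as does the one from C8 to its terminal oxygen. The product holds a four-membered ring of three carbons and one oxygen. New in it are the ring oxygen O1 between C4 and C8, the lactone carbonyl at C8, the exocyclic alkylidene at C4, and a C5 that bears the methoxy and methyl groups with C4 and C8 and is drawn with a defined configuration. Barriers from the separated molecules, in electronic energy, in the gas phase, on geometries optimised at B3LYP-D3(BJ)/def2-SVP. This step's barrier is 18.0 kcal/mol at M06-2X/def2-TZVP and 16.3 kcal/mol at ωB97M-V/def2-TZVP: it moves by -1.7 kcal/mol. Over 266 steps of the class, computed alike, that change has a median of -0.9 kcal/mol; its middle eight tenths run from -1.8 kcal/mol to -0.3 kcal/mol: this step lies inside that span. What to allow for on a next step of this class computed alike: 0.9 kcal/mol around the barrier at M06-2X/def2-TZVP with the class's median added, as in eight of ten or more of these steps. This step's own sum, 17.1 kcal/mol, misses its barrier at ωB97M-V/def2-TZVP by 0.8 kcal/mol: within the allowance.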